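The forecaster could see the structures, the bonds that change, the level, the medium and the question asked; it could see no number of the calculation. The step before it is `Fc1ccc([N:7]=[N+:3]=[N-:1])cc1.CCC[C:8]#[C:4]C>>CCC[c:8]1[n:1][n:3][n:7](-c2ccc(F)cc2)[c:4]1C`. The step drawn here, read from left to right, is a 1,3-dipolar cycloaddition of an azide to an alkyne. Partner A is `[N-:1]=[N+:3]=[N:7]c1ccc(F)cc1`, which bears N1, N3 and N7, and partner B is `C[C:4]#[C:8]CCC`, which bears C4 and C8. Two bonds form, N7-C4 and N1-C8, and a ring of five atoms results: N7 keeps its aryl group, C4 carries the methyl group and C8 the propyl group.

How high should the climb be? The forecaster reasoned that a dialkyl alkyne would bring no electronic activation. It expected a large gap between the frontier orbitals and a barrier to match. The forecaster judged that the para fluorine would be a weak perturbation. It also expected the loss of translational and rotational entropy to add a penalty in free energy.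

How long should the two forming bonds be at the transition state? The forecaster reasoned that neither end of the alkyne would be strongly polarized, and that the propyl and methyl groups would differ little. It expected the two lengths to be close. The forecaster mistook N1 for the more nucleophilic end, which in an azide is the substituted nitrogen, here N7, and thought that N1-C8 would be slightly the shorter.

Where on the path should the transition state lie? The forecaster reasoned that a strongly exergonic step should have an early transition state.

The calculation can now speak, the climb first. Unless something else is named, barriers are counted from the separated molecules and given in free energy (low modes after Grimme, 1 M), in the gas phase, at ωB97M-V/def2-TZVP//B3LYP-D3(BJ)/def2-SVP. Electronic energy comes up for a start, split into what the partners pay and what they get back. The 20.0 kcal/mol of electronic energy to distort partner A, the 9.9 kcal/mol of electronic energy to distort partner B and the electronic interaction energy of -14.9 kcal/mol between them add up to the barrier of 15.0 kcal/mol in electronic energy above the separated molecules at B3LYP-D3(BJ)/def2-SVP in the gas phase. Next comes free energy, level by level. With the saddle point and the minima on both sides kept as optimised at B3LYP-D3(BJ)/def2-SVP, the barrier in free energy (low modes after Grimme, 1 M) above the separated molecules in the gas phase comes to 27.8 kcal/mol at B3LYP-D3(BJ)/def2-SVP, 32.7 kcal/mol at B3LYP/6-31G(d), 33.6 kcal/mol at M06-2X/6-311+G(d,p), 32.9 kcal/mol at ωB97X-D/6-311+G(d,p) and 33.5 kcal/mol at ωB97M-V/def2-TZVP. The blind forecast of 30.0 kcal/mol for the barrier in free energy (low modes after Grimme, 1 M) above the separated molecules at ωB97M-V/def2-TZVP//B3LYP-D3(BJ)/def2-SVP in the gas phase turned out 3.5 kcal/mol too low.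

Now the lengths. The computed ring has N7-C4 at 1.37 Å at the product end of the path and N1-C8 at 1.37 Å. The optimised saddle point has N7-C4 at 2.30 Å at the transition state. The forecast of 2.24 Å for N7-C4 turned out 0.06 Å too short, which counts as a hit. For the other forming bond it has N1-C8 at 2.10 Å. The forecast of 2.17 Å for N1-C8 turned out 0.07 Å too long, which counts as a hit.

That leaves the place on the path. By bond order is meant the Wiberg bond order in the IAO basis, by charge the IAO charge, at B3LYP-D3(BJ)/def2-SVP. As for its course, the path runs in one stage. Between the partners, partner A has taken up 0.08 e of charge at the transition state, and partner B has given up 0.08 e of charge at the transition state. Inside the partners, the optimised structure carries a bond order of 1.41 for N7-N3 at the transition state, a bond order of 2.10 for N3-N1 and a bond order of 2.45 for C4-C8. The forming bonds themselves show a bond order of 0.23 for N7-C4 and a bond order of 0.33 for N1-C8. N7-C4 stands at 19% of its change in bond order, and N1-C8 stands at 25% of its change in bond order. On average the two forming bonds stand at 22% of their change in bond order. The blind forecast that the transition state would be early holds: the transition state is early.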